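Take the step `Clc1ccccc1[C:5]1=[CH:7][CH2:3][CH:2]=[CH:10][CH2:9]1>>Clc1ccccc1-[c:5]1[cH:7][cH:3][cH:2][cH:10][cH:9]1.[H][H]` and name what has to be made and broken: H3-H9 forms, H3-C3 breaks and C9-H9 breaks. As drawn, from left to right, this step is a loss of dihydrogen from a cyclohexa-1,4-diene to an arene.

What are you looking at on the left? The reactant is a six-membered carbon ring with one aryl group on it. Walk round that ring as drawn: C5, C7, C3, C2, C10, C9, and back to C5. Two of its bonds are double, C7-C5 and C10-C2, and the other four are single.

Which hydrogens leave? H3 sits on C3 and H9 sits on C9. Both of these carbons are ring methylenes, so each carries a second hydrogen, and that second hydrogen stays on the ring in the product. Count along the ring and you find two atoms between C3 and C9 on either route: C7 and C5 on one side, C2 and C10 on the other. The two departing hydrogens therefore start on different carbons and end up bonded to each other in a new molecule, dihydrogen.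

What does this step carry at those atoms? C5 holds a chlorophenyl group, and the chlorine stands on the ring carbon next to the one attached to C5. C5 is bonded directly to C9, so the aryl group stands on a neighbour of one hydrogen-losing carbon and two ring bonds away from the other, C3. The neighbours of C3 are C7 and C2, and each of those carries one hydrogen. C10, the other neighbour of C9, also carries one hydrogen.

And what becomes of the ring? C3-C7, C3-C2, C5-C9 and C9-C10 are single as drawn on the left and gain double-bond character. The bond orders of C7-C5 and C10-C2 go down, and these two bonds become ring bonds of the arene. On the right you then have two species: dihydrogen and a chlorobiphenyl. The bond joining the two rings is untouched, and the chlorine stays on its carbon. The full account is one bond formed, two broken and six changed in order.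

A bond's progress is the share made of its change in Wiberg bond order from end to end of the path; the energies, electronic, in the gas phase, at B3LYP-D3(BJ)/def2-SVP, count from the minimum at the reactant end of the path. 45.7 kcal/mol is the barrier, -4.0 kcal/mol the reaction energy. At the saddle point H3-H9 measures 1.03 Å (bond order 0.42), H3-C3 measures 1.50 Å (bond order 0.46) and C9-H9 measures 1.50 Å (bond order 0.46). The 45 steps of its class, computed alike, have a median of 47% for how far the three forming and breaking bonds have come at the saddle point, and eight of ten lie between 46% and 48%; here it is 47% on the mean: this step lies at that median. Up to a reaction energy of -3.4 kcal/mol, their median, these steps make up the more downhill half, with saddle points at a median of 46%; the other half at 48%: in this class the bonds have come less far at the saddle points of the more downhill steps; this step is of the more downhill half. Three classes, computed alike and ordered by their median reaction energies, each with that median and, behind it, the median of how far the bonds have come at its saddle points: an intramolecular Diels-Alder reaction, 166 steps: -36.3 kcal/mol, 35%; a transfer of two hydrogens from an amine borane to an imine, 36 steps: -19.1 kcal/mol, 38%; this step's class, 45 steps: -3.4 kcal/mol, 47%.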